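Which bonds change in the step `C[Si](C)(C)C/C=[C:6]1/[CH2:4][C:3](=O)[O:7]1>>C[Si](C)(C)CC=[C:6]=[CH2:4].O=[C:3]=[O:7]`, in what sequence, and how high is the barrier?

The ring of the reactant has four atoms: C3, C4, C6 and O7. C3 carries the carbonyl oxygen and is bonded to the ring oxygen O7 and to the methylene carbon C4. C6 is bonded to O7 and C4, and it carries an exocyclic double bond to a carbon that bears the trimethylsilylmethyl group. The step drawn here, read from left to right, is a loss of carbon dioxide from a 4-alkylidene beta-lactone to an allene. C4-C3 breaks and O7-C6 breaks. C4-C6 rises to a double bond, and C3-O7 rises to a double bond. The exocyclic double bond on C6 stays in place as the second double bond of the allene.

From these structures alone the forecaster reasoned that the two ring bonds would part in one stage through a single transition state with no intermediate. It expected O7-C6 to go first. The forecaster argued that this carbon-oxygen bond was the more polar of the two, and mistook it for the weaker, though such a vinylic carbon-oxygen bond is normally the stronger. It reasoned that breaking it would put negative charge on O7 next to a carbonyl that could delocalize it. The forecaster reasoned that breaking C4-C3 first would instead place negative charge on a saturated methylene carbon. C4-C3 was expected to follow as C4 rehybridized toward the allene terminus. The forecaster assumed that stable products would make the reaction strongly exothermic. It inferred that this would draw the transition state toward the reactant side of the midpoint. It judged that the bond reorganization would hold it back from a very early position, and it concluded that the transition state would be central. The forecaster thought that the barrier would lie lower than for saturated analogues.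

Now the path. Unless something else is named, an energy here is an electronic energy at B3LYP-D3(BJ)/def2-SVP in the gas phase, and a barrier is counted from the minimum at the reactant end of the path. Bond orders are Wiberg bond orders in the IAO basis. The bonds to read are the ring bonds C4-C3 and O7-C6. 1% into the stretch of the path in which the bonds change, the electronic energy at B3LYP-D3(BJ)/def2-SVP in the gas phase stands at 7.4 kcal/mol above the minimum at the reactant end of the path; C4-C3 is 1.53 Å long (bond order 0.93), O7-C6 is 1.57 Å long (0.86).

Do these two bonds change together or one after the other? The blind forecast that O7-C6 would change before C4-C3 along the path holds: along the path C4-C3 lags behind O7-C6. O7-C6 is half changed at 39% of the stretch of the path in which the bonds change, and C4-C3 is half changed at 62% of that stretch. As for the shape of the path, the blind forecast that the path would run in one stage holds: the path has a single stage.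

Where does the transition state lie? The transition state lies at 56% of the stretch of the path in which the bonds change. Regarding that position, the blind forecast that the transition state would be central does not hold: judged by how far the bond changes have come, the transition state is late.

How high is it? The calculation gives a barrier of 47.5 kcal/mol in electronic energy above the minimum at the reactant end of the path at ωB97M-V/def2-TZVP//B3LYP-D3(BJ)/def2-SVP in the gas phase. Beside it stands a barrier of 43.4 kcal/mol in electronic energy above the minimum at the reactant end of the path at B3LYP-D3(BJ)/def2-SVP in the gas phase. The blind forecast of 34.0 kcal/mol for the barrier in electronic energy above the minimum at the reactant end of the path at B3LYP-D3(BJ)/def2-SVP in the gas phase lies 9.4 kcal/mol under the calculated value.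

Next on the path, the bonds to read are again C4-C3 and O7-C6. 75% into the stretch of the path in which the bonds change, the electronic energy at B3LYP-D3(BJ)/def2-SVP in the gas phase stands at 35.1 kcal/mol above the minimum at the reactant end of the path; C4-C3 is 1.97 Å long (bond order 0.28), O7-C6 is 2.31 Å long (0.04). At 75% of that stretch the path is not yet at its end: the energy there lies 37.9 kcal/mol above the minimum at the product end of the path. The step as a whole has a -2.8 kcal/mol reaction energy in electronic energy between the minima at the two ends of the path at B3LYP-D3(BJ)/def2-SVP in the gas phase. At this level and between these minima, the products lie higher in energy than the forecast of a strongly exothermic reaction implied.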